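Looking at the two structures, the forecaster thought of a six-membered ring closing in a single step. The forecaster pictured an open-chain diene adding across the ring double bond of an imide. Before retelling the rest I pin down the names, for my own later use: partner A is `[CH2:5]=[CH:2]/[CH:1]=[CH:7]/C`, which bears C1, C2, C5 and C7, and partner B is `CN1C(=O)[CH:9]=[CH:8]C1=O`, which bears C8 and C9. The whole reaction with its labels is `C/[CH:7]=[CH:1]/[CH:2]=[CH2:5].CN1C(=O)[CH:9]=[CH:8]C1=O>>CN1C(=O)[C@@H:9]2[CH2:5][CH:2]=[CH:1][C@@H:7](C)[C@@H:8]2C1=O`.

What the drawing alone says: C5 is the unsubstituted methylene end of partner A and C7 is the end that carries the methyl group. C8 and C9 are the two alkene carbons in the five-membered imide ring of partner B. C5-C9 forms and C7-C8 forms. C2-C1 rises to a double bond, while C5-C2 drops to a single bond, C1-C7 drops to a single bond and C9-C8 drops to a single bond. The path treated is the exo one, and the reacting atoms form a ring of six atoms at the transition state.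

Now the reasoning toward the guesses. The forecaster reasoned that the methyl group on C7 would get in the way of the new bond at that carbon. It therefore expected C7-C8 to be the longer of the two forming bonds at the saddle point, and it expected C5-C9 to be the shorter one. Both lengths should, in the forecaster's view, fall in the range usual for a cycloaddition of this kind. On the barrier, the forecaster reasoned that the imide would pull electrons and that the methyl-bearing diene would push them a little. A barrier below that of unactivated partners was what it expected from this pairing. The forecaster thought that the method would give values toward the upper end of its range, and it guessed accordingly. The forecaster pictured the forming bonds as still long at the saddle point, with the diene only partly reshaped toward the product, and it concluded that the transition state would be early.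

On to the computed geometry, starting at the methylene end. The optimised saddle point has C5-C9 measuring 2.21 Å at the transition state. The forecast of 2.20 Å for C5-C9 is 0.01 Å shorter than the calculated value and counts as a hit. At the methyl-bearing end the same structure shows C7-C8 measuring 2.36 Å. For this second length, the forecast of 2.32 Å for C7-C8 is 0.04 Å shorter than the calculated value and counts as a hit. For reference, the finished ring has C5-C9 measuring 1.54 Å at the product end of the path and C7-C8 measuring 1.55 Å.

Next question: how does the cost split between the two molecules? A convention is needed before any energy goes into these notes: the level is ωB97M-V/def2-TZVP//B3LYP-D3(BJ)/def2-SVP in the gas phase and the energies are given in electronic energy with zero-point energy, unless something else is named; a barrier is counted from the separated molecules. In the distortion and interaction analysis, the 17.8 kcal/mol of electronic energy to distort partner A, the 8.7 kcal/mol of electronic energy to distort partner B and the electronic interaction energy of -20.2 kcal/mol between them add up to the barrier of 6.3 kcal/mol in electronic energy above the separated molecules at B3LYP-D3(BJ)/def2-SVP in the gas phase.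

The frontier orbitals are worth a line as well: the gap from the HOMO of partner A to the LUMO of partner B at B3LYP-D3(BJ)/def2-SVP, 3.4 eV, is smaller than the gap from the HOMO of partner B to the LUMO of partner A at B3LYP-D3(BJ)/def2-SVP, 6.8 eV.

How high is the barrier at the reference level? The calculation gives a barrier of 15.4 kcal/mol in electronic energy with zero-point energy above the separated molecules at ωB97M-V/def2-TZVP//B3LYP-D3(BJ)/def2-SVP in the gas phase. The blind forecast of 17.0 kcal/mol for the barrier in electronic energy with zero-point energy above the separated molecules at ωB97M-V/def2-TZVP//B3LYP-D3(BJ)/def2-SVP in the gas phase lies 1.6 kcal/mol over the calculated value and counts as a hit.

Beyond the saddle point the product lies at a -42.7 kcal/mol reaction energy in electronic energy with zero-point energy between the separate, relaxed molecules of the two sides at ωB97M-V/def2-TZVP//B3LYP-D3(BJ)/def2-SVP in the gas phase.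

Last item: how far along the way does the saddle point sit? One more convention for the notes: charges are IAO charges and bond orders are Wiberg bond orders in the IAO basis, at B3LYP-D3(BJ)/def2-SVP. Bond by bond, C5-C9 has made 37% of its change in bond order at the transition state, and C7-C8 has made 30% of its change in bond order. As a single figure, on average the two forming bonds stand at 33% of their change in bond order. On the position of the saddle point, the blind forecast that the transition state would be early holds: the transition state is early.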